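`C/[C:6](=[N:9]\C1CC1)[N-:3][N+:8]#[C:7]c1ccc([N+](=O)[O-])cc1`

Look at the reactant with me. C6 carries a methyl group and is double-bonded to N9, and N9 carries a cyclopropyl group. C7 carries a phenyl ring with a nitro group on it and is triply bonded to N8. N3 sits between C6 and N8, with the formal negative charge on N3 and the formal positive charge on N8. Now here is the whole step as drawn: `C/[C:6](=[N:9]\C1CC1)[N-:3][N+:8]#[C:7]c1ccc([N+](=O)[O-])cc1>>C[c:6]1[n:9](C2CC2)[c:7](-c2ccc([N+](=O)[O-])cc2)[n:8][n:3]1`. Which bond is new? C7-N9 forms, and no bond breaks. The product is a ring of five atoms: C6, N9, C7, N8 and N3.

As drawn, from left to right, this step is a ring closure of an N-imidoyl nitrile imine to a 4H-1,2,4-triazole.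

The saddle point and the minima on both sides were optimised at B3LYP-D3(BJ)/def2-SVP, in gas phase. Every other level you meet today is a single point on those structures. So what are the open questions? How high is the barrier at the level of the geometry, what does the reaction energy come to, and how far do these numbers differ from level to level?

What follows is electronic energy at B3LYP-D3(BJ)/def2-SVP in the gas phase, with each barrier counted from the reactant at its lowest located minimum, wherever nothing else is named. The calculation finds a barrier that comes to 4.9 kcal/mol above the reactant at its lowest located minimum, in electronic energy at B3LYP-D3(BJ)/def2-SVP in the gas phase. Beside it stands a reaction energy of -53.3 kcal/mol between the reactant and the product, each at its lowest located minimum, in electronic energy at B3LYP-D3(BJ)/def2-SVP in the gas phase.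

What happens if you keep the basis set and take another functional? The single point carries a barrier that comes to 4.9 kcal/mol above the reactant at its lowest located minimum, in electronic energy at ωB97X-D/def2-SVP//B3LYP-D3(BJ)/def2-SVP in the gas phase. Set against B3LYP-D3(BJ)/def2-SVP, ωB97X-D/def2-SVP//B3LYP-D3(BJ)/def2-SVP moves the barrier, counted from the reactant at its lowest located minimum, by 0.0 kcal/mol: the two values count as about the same; both barriers are in electronic energy in the gas phase. With it comes a reaction energy of -62.8 kcal/mol between the reactant and the product, each at its lowest located minimum, in electronic energy at ωB97X-D/def2-SVP//B3LYP-D3(BJ)/def2-SVP in the gas phase.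

Now keep that functional and take the other basis set. You get a barrier that comes to 4.9 kcal/mol above the reactant at its lowest located minimum, in electronic energy at ωB97X-D/def2-TZVP//B3LYP-D3(BJ)/def2-SVP in the gas phase. Set against B3LYP-D3(BJ)/def2-SVP, ωB97X-D/def2-TZVP//B3LYP-D3(BJ)/def2-SVP moves the barrier, counted from the reactant at its lowest located minimum, by 0.0 kcal/mol: the two values count as about the same; both barriers are in electronic energy in the gas phase. For the whole step, the entry is a reaction energy of -61.3 kcal/mol between the reactant and the product, each at its lowest located minimum, in electronic energy at ωB97X-D/def2-TZVP//B3LYP-D3(BJ)/def2-SVP in the gas phase.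

Stay on that basis set and try a third functional. What comes out? The answer is a barrier that comes to 5.0 kcal/mol above the reactant at its lowest located minimum, in electronic energy at PBE0-D3(BJ)/def2-TZVP//B3LYP-D3(BJ)/def2-SVP in the gas phase. Set against B3LYP-D3(BJ)/def2-SVP, PBE0-D3(BJ)/def2-TZVP//B3LYP-D3(BJ)/def2-SVP moves the barrier, counted from the reactant at its lowest located minimum, by 0.1 kcal/mol: the two values count as about the same; both barriers are in electronic energy in the gas phase. Its partner is a reaction energy of -58.3 kcal/mol between the reactant and the product, each at its lowest located minimum, in electronic energy at PBE0-D3(BJ)/def2-TZVP//B3LYP-D3(BJ)/def2-SVP in the gas phase.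

One functional remains, on that basis set again. For the reaction energy, you find a reaction energy of -63.5 kcal/mol between the reactant and the product, each at its lowest located minimum, in electronic energy at ωB97M-V/def2-TZVP//B3LYP-D3(BJ)/def2-SVP in the gas phase. For the saddle point, you find a barrier that comes to 4.1 kcal/mol above the reactant at its lowest located minimum, in electronic energy at ωB97M-V/def2-TZVP//B3LYP-D3(BJ)/def2-SVP in the gas phase. Set against B3LYP-D3(BJ)/def2-SVP, ωB97M-V/def2-TZVP//B3LYP-D3(BJ)/def2-SVP moves the barrier, counted from the reactant at its lowest located minimum, by 0.8 kcal/mol: the two values count as about the same; both barriers are in electronic energy in the gas phase.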